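What barrier does the step `C[C:7](=[O:5])[C@H:9](C(F)(F)F)[SiH3:4]>>C/[C:7]([O:5][SiH3:4])=[CH:9]/C(F)(F)F` have, how long are the two changing bonds to silicon at the transition state, and what does that transition state look like?

The forecaster could see the structures, the bonds that change, the level and the medium, and it could see no number of the calculation. The step drawn here, read from left to right, is a 1,3-shift of a silyl group from carbon to oxygen. In the drawing, C7 carries a methyl group and is double-bonded to O5. C9 is joined to C7 and bears the trifluoromethyl group, one hydrogen and the silyl group through Si4. On the right-hand side, Si4 sits on O5 and C7 is double-bonded to C9. Si4-O5 forms and Si4-C9 breaks in the same step; C7-O5 drops to a single bond, and C9-C7 rises to a double bond.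

The forecaster pictured silicon bound to C9 and O5 at once in a cyclic arrangement. It reasoned that a shift through such a ring would demand activation even with a large driving force. It expected the trifluoromethyl group to stabilise the negative charge building on C9, and it expected this to lower the barrier. The forecaster guessed a figure for the barrier from these two effects. It argued that the ring constraint would force both partial bonds to develop. The forecaster guessed a length for each of them, and it concluded that the transition state would be central.

The geometry comes first. On the carbon side, the optimised reactant has Si4-C9 at 1.93 Å at the reactant end of the path. At the saddle point the calculation has Si4-C9 at 2.33 Å at the transition state; the forecast of 2.35 Å for Si4-C9 was 0.02 Å too long, which counts as a hit. On the oxygen side, the other end of the path has Si4-O5 at 1.69 Å at the product end of the path. At the saddle point the structure shows Si4-O5 at 1.92 Å at the transition state; the forecast of 1.95 Å for Si4-O5 was 0.03 Å too long, which counts as a hit.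

The bonding comes next, and bond orders are Wiberg bond orders in the IAO basis and charges are IAO charges, at B3LYP-D3(BJ)/def2-SVP. The two bonds to silicon stand with an Si4-O5 bond order of 0.46 at the transition state and an Si4-C9 bond order of 0.37. The carbonyl side has a C9-C7 bond order of 1.23 and a C7-O5 bond order of 1.47. Silicon carries a charge of 0.63 e on Si4 at the reactant end of the path and a charge of 0.75 e on Si4 at the transition state. Oxygen carries a charge of -0.38 e on O5 at the reactant end of the path and a charge of -0.43 e on O5 at the transition state. Si4-O5 stands at 59% of its change in bond order, and Si4-C9 stands at 57% of its change in bond order. On average the two forming and breaking bonds stand at 58% of their change in bond order, alongside a synchronicity of 0.98 at the transition state. The blind forecast that the transition state would be central holds: the saddle point is central.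

The remaining question is the height of the climb. Energies are given in electronic energy at ωB97M-V/def2-TZVP//B3LYP-D3(BJ)/def2-SVP in the gas phase, unless something else is named, and a barrier is counted from the reactant at its lowest located minimum. The path has a single stage. Across the whole step the calculation arrives at a -7.5 kcal/mol reaction energy in electronic energy between the separate, relaxed molecules of the two sides at ωB97M-V/def2-TZVP//B3LYP-D3(BJ)/def2-SVP in the gas phase. Going from the gas phase to the SMD (solvation model based on density) continuum model of acetonitrile at B3LYP-D3(BJ)/def2-SVP, in electronic energy, lowers the barrier, counted from the reactant at its lowest located minimum, by 1.1 kcal/mol. Going from the gas phase to the SMD (solvation model based on density) continuum model of toluene at B3LYP-D3(BJ)/def2-SVP, in electronic energy, moves the barrier, counted from the reactant at its lowest located minimum, by 0.3 kcal/mol, which counts as about the same. The barrier in electronic energy above the reactant at its lowest located minimum in the gas phase, always with the saddle point and the minima on both sides as optimised at B3LYP-D3(BJ)/def2-SVP, comes to 31.8 kcal/mol at B3LYP-D3(BJ)/def2-SVP, 33.1 kcal/mol at M06-2X/6-311+G(d,p), 30.7 kcal/mol at PBE0-D3(BJ)/def2-SVP, 28.8 kcal/mol at PBE0-D3(BJ)/def2-TZVP and 28.6 kcal/mol at ωB97M-V/def2-TZVP. The blind forecast of 28.0 kcal/mol for the barrier in electronic energy above the reactant at its lowest located minimum at ωB97M-V/def2-TZVP//B3LYP-D3(BJ)/def2-SVP in the gas phase was 0.6 kcal/mol too low, which counts as a hit.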